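`OC[NH:5][O:4][CH3:9]`

Which groups sit on the reacting atoms as drawn? C9 is a methyl carbon bonded to O4, O4 is bonded to N5, and N5 bears one hydrogen and a hydroxymethyl group: `OC[NH:5][O:4][CH3:9]>>OC[N@@H+:5]([O-:4])[CH3:9]`.

The steps of one class all share one pattern of changing bonds between the same elements; in this step a carbon-nitrogen bond forms and a carbon-oxygen bond breaks; the members are steps that start from one molecule, taken from two public data sets and computed anew. The sorting looks at the changing bonds and at which of them share an atom, at nothing beyond in the molecule; the members hold up to 10 non-hydrogen atoms.

What is the reactant? `[CH3:9][O:4][NH:5]CO` is an open chain of five non-hydrogen atoms with no formal charge on any of them. The chain runs from the methyl carbon through O4 and N5 to a methylene carbon, and this methylene carbon ends in a hydroxyl group.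

Which bonds change? C9-O4 breaks and C9-N5 forms in the same step. Both changing bonds end at the methyl carbon, and their other ends, O4 and N5, are bonded to each other.

What is new in the product? In `[CH3:9][N@H+:5]([O-:4])CO`, N5 bears four different groups: the methyl group, the hydroxymethyl group, O4 and one hydrogen. N5 carries a formal positive charge and is drawn as a stereocentre. O4 has N5 as its single neighbour and carries a formal negative charge.

On geometries from B3LYP-D3(BJ)/def2-SVP throughout: electronic energies in the gas phase, with barriers from the minimum at the reactant end of the path.

Between B3LYP-D3(BJ)/def2-SVP and ωB97M-V/def2-TZVP this step's barrier moves by -1.0 kcal/mol: from 76.0 kcal/mol to 75.0 kcal/mol. Over 120 steps of the class, computed alike, that change has a median of -0.6 kcal/mol; its middle eight tenths run from -2.1 kcal/mol to +3.6 kcal/mol: this step lies inside that span. The class moves by -0.6 kcal/mol in the median, by less than its allowance; on a single step the median may help or not; for a next step of this class computed alike, add the class's median to its barrier at B3LYP-D3(BJ)/def2-SVP and allow 4.2 kcal/mol either way for the barrier at ωB97M-V/def2-TZVP: it held in eight of ten or more of these steps. Taken as it is, this step's barrier at B3LYP-D3(BJ)/def2-SVP misses the one at ωB97M-V/def2-TZVP by 1.0 kcal/mol; with the median added the sum reads 75.4 kcal/mol and misses by 0.4 kcal/mol: within the allowance. This step is itself among the 120 steps counted.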